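`[CH2:6]=[CH2:5].C1CCC([C:2](=[O:9])[O:8][OH:3])C1>>[CH2:6]1[CH2:5][O:3]1.C1CCC([C:2]([OH:9])=[O:8])C1`

`FC(F)(F)[CH:5]=[CH2:6].C1CCC([C:2](=[O:9])[O:8][OH:3])C1>>FC(F)(F)[C@H:5]1[CH2:6][O:3]1.C1CCC([C:2]([OH:9])=[O:8])C1`

Read from left to right, both reactions drawn here are of one class: each is an epoxidation of an alkene by a peracid (the Prilezhaev reaction).

Both reactions use the same oxidant, a peracid whose carbon C2 stands on a cyclopentane ring. C2 carries the doubly bonded oxygen O9 and the singly bonded oxygen O8; O8 is joined to O3, and O3 carries the hydrogen atom H3. The partner of the peracid is an alkene with the double bond C6-C5. In the hydrogen member this alkene is ethene, and in the trifluoromethyl member it is propene with three fluorines on its methyl carbon. Three bonds form in both reactions: C6-O3, C5-O3 and H3-O9. Two break: O3-H3 and O3-O8. As drawn, C6-C5 drops to a single bond, O8-C2 rises to a double bond and C2-O9 drops to a single bond. The one group that is changed stands on C5: a hydrogen in the hydrogen member, a trifluoromethyl group in the trifluoromethyl member. C5 is itself a reacting atom, and the carbon of the trifluoromethyl group is directly attached to it. C6 is a methylene end in both alkenes. Each reaction gives two products. One is cyclopentanecarboxylic acid, the same in both members, with the former H3 now on O9. The other is an epoxide, which is unsubstituted in the hydrogen member and bears the trifluoromethyl group in the trifluoromethyl member. Each epoxide has a three-membered ring of two carbons and one oxygen.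

No structure is optimised anew for the other kind of energy: geometries and harmonic frequencies are those of B3LYP-D3(BJ)/def2-SVP; the level B3LYP-D3(BJ)/def2-SVP and the gas phase apply to every barrier here; a gap is called only where it is larger than 1.0 kcal/mol; both members' barriers are counted from the separated molecules; for the free energies every molecule counts as an ideal gas at 1 atm and 298.15 K; from two separated molecules a barrier in free energy also counts the free motion that is lost when the two move as one at the saddle point, which the electronic energy leaves out. In electronic energy the calculation gives 16.0 kcal/mol for the hydrogen member and 18.6 kcal/mol for the trifluoromethyl member; between the two lies a gap of 2.6 kcal/mol, the hydrogen member being the lower. In free energy, the hydrogen member has a barrier of 25.7 kcal/mol and the trifluoromethyl member one of 29.2 kcal/mol; the gap is 3.5 kcal/mol, and the lower barrier is the hydrogen member's. Between electronic energy and free energy the two barriers move by +9.7 kcal/mol (the hydrogen member) and +10.6 kcal/mol (the trifluoromethyl member); with its sign, as the trifluoromethyl member's barrier less the hydrogen member's, the gap reads +2.6 kcal/mol and then +3.5 kcal/mol: a move of 0.9 kcal/mol. Taking the counted pairs of the class together, 551 pairs of 404 reactions, the sizes of the moves have these medians: 10.9 kcal/mol for a barrier, 0.3 kcal/mol for a gap; for eight of ten gaps the move is 0.8 kcal/mol or less; counted over the 390 pairs whose gap is called in electronic energy: the same order in free energy in 361, the other order in none, too close to call in 29; the count takes in this pair too. Where a further pair of the class comes in, what the gap is in electronic energy serves as the estimate in free energy, and eight of ten stay within 0.8 kcal/mol of that; the barriers themselves move at least twice as far: 10.9 kcal/mol in the median against 0.3 kcal/mol; what is counted is what the change of the kind of energy does to a pair's gap, not the error of the harmonic treatment. For this pair the gap's move is 0.9 kcal/mol: beyond the 0.8 kcal/mol that covers eight cases of ten; the hydrogen member has the lower barrier in electronic energy and in free energy alike: the order holds.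

How often such an estimate holds was counted on some computed cases of the class; for further cases it may hold less often.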